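The forecaster could see the two structures, the bonds that change, the level, the medium and what was asked, but it could see no number of the calculation. The step as drawn is `O=C1CC[N+:3](=[CH2:9])[N-:8]1.Fc1cccc(C[C:5]#[CH:4])c1>>O=C1CC[N:3]2[CH2:9][C:5](Cc3cccc(F)c3)=[CH:4][N:8]12`. As drawn, from left to right, this step is a 1,3-dipolar cycloaddition of an azomethine imine to an alkyne. Partner A is `[CH2:9]=[N+:3]1CCC(=O)[N-:8]1`, which bears N3, N8 and C9, and partner B is `[CH:4]#[C:5]Cc1cccc(F)c1`, which bears C4 and C5.

Read from the drawing, partner A is a five-membered ring of N3, N8, a carbonyl carbon and two methylene carbons. N8 is bonded to the carbonyl carbon and bears the formal negative charge. N3 bears the formal positive charge and carries C9 as an exocyclic methylene group through a double bond. Partner B is a terminal alkyne: C4 carries the hydrogen, and C5 carries a methylene group that links it to a fluorinated benzene ring. Two new bonds form, C9-C5 and N8-C4. C9-N3 drops to a single bond. C5-C4 is a triple bond in partner B and a double bond in the product. The product holds two fused five-membered rings.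

From these structures the forecaster reasoned that the carbonyl group in the ring would temper the reactivity of partner A. It reasoned that the benzyl group was essentially a neutral alkyl substituent, so the alkyne would be only weakly activated. The forecaster thought the fluorinated ring would have little electronic say in the step. Bending the alkyne and distorting partner A should cost energy before bonding paid it back, and on those costs the forecaster guessed a barrier above the complex of the two partners. The forecaster judged the two alkyne carbons electronically similar, so the two forming bonds should stay close to each other in their progress. It expected the nitrogen-carbon bond to be the shorter of the two at the transition state, since C4 should be the more accessible carbon. The transition state should sit midway along the path, neither early nor late.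

In the calculation, the path runs in one stage, through a saddle point with a single imaginary frequency of 415i cm-1. In that mode, C9-C5 makes up 70% of the stretching of the two forming bonds in the imaginary mode, and N8-C4 makes up 30% of the stretching of the two forming bonds in the imaginary mode. The optimised saddle point has a C9-C5 distance of 2.19 Å at the transition state, and the forecast of 2.30 Å for C9-C5 was 0.11 Å too long, which counts as a hit. The partner bond shows an N8-C4 distance of 2.23 Å; the forecast of 2.20 Å for N8-C4 was 0.03 Å too short, which counts as a hit. The product carries a C9-C5 distance of 1.52 Å at the product end of the path and an N8-C4 distance of 1.39 Å.

How far have the bonds come at the saddle point? The charges are IAO charges and the bond orders are of Wiberg's kind, in the IAO basis, at B3LYP-D3(BJ)/def2-SVP. The two new bonds stand as C9-C5 with a bond order of 0.34 at the transition state and N8-C4 with a bond order of 0.28. The two bonds inherited from the partners stand as C9-N3 with a bond order of 1.40 and C5-C4 with a bond order of 2.49. C9-C5 has made 33% of its change in bond order, and N8-C4 has made 26% of its change in bond order. The two forming bonds have made 30% of their change in bond order on average; the blind forecast that the transition state would be central does not hold: the transition state is early.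

Of the two pairings of frontier orbitals, the gap from the HOMO of partner A to the LUMO of partner B at B3LYP-D3(BJ)/def2-SVP, 5.7 eV, is larger than the gap from the HOMO of partner B to the LUMO of partner A at B3LYP-D3(BJ)/def2-SVP, 5.1 eV.

The energies come next: unless something else is named, barriers are counted from the complex of the two partners and given in electronic energy, in the gas phase, at M06-2X/def2-TZVP//B3LYP-D3(BJ)/def2-SVP. Over the whole step the calculation gives a reaction energy of -47.1 kcal/mol at M06-2X/def2-TZVP//B3LYP-D3(BJ)/def2-SVP in the gas phase, in electronic energy, between the minima at the two ends of the path. For the climb to the saddle point, on the geometries optimised at B3LYP-D3(BJ)/def2-SVP, the saddle point's and those of the minima on both sides, the barrier in electronic energy above the complex of the two partners in the gas phase comes to 16.3 kcal/mol at B3LYP-D3(BJ)/def2-SVP, 15.8 kcal/mol at B3LYP-D3(BJ)/6-31G(d), 17.1 kcal/mol at M06-2X/6-31G(d), 18.0 kcal/mol at ωB97X-D/def2-SVP and 19.6 kcal/mol at M06-2X/def2-TZVP. The blind forecast of 17.0 kcal/mol for the barrier in electronic energy above the complex of the two partners at M06-2X/def2-TZVP//B3LYP-D3(BJ)/def2-SVP in the gas phase was 2.6 kcal/mol too low.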